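`COC(=O)[C:9](C)=[N+:1]=[N-:2].C1CC[C:4](=[S:3])C1`

On the left of the drawing stands a diazo carbon, C9. It carries a methyl group and a methyl ester group and is joined to N1, which stands between C9 and the terminal atom N2. Formally N1 bears the positive charge and N2 the negative one. On the right stands a thiocarbonyl group: C4 is a member of a carbocycle of five atoms, has its two ring neighbours and carries S3 through a double bond. The ester group thus sits directly on the carbon that must take up S3, and C4 bears the ring alone. The step as drawn is `COC(=O)[C:9](C)=[N+:1]=[N-:2].C1CC[C:4](=[S:3])C1>>COC(=O)[C@@:9]1(C)[N:1]=[N:2][C:4]2(CCCC2)[S:3]1`.

As drawn, from left to right, this step is a 1,3-dipolar cycloaddition of a diazo compound to a thiocarbonyl group.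

C9-S3 and N2-C4 are the two bonds that form. C9-N1 drops to a single bond. S3-C4 drops to a single bond. The product as drawn holds a new ring of five atoms. C4 is shared between this ring and the carbocycle, and C9 keeps its methyl and ester groups.

As for the energies, unless something else is named, an energy here is an electronic energy at B3LYP-D3(BJ)/def2-SVP in the gas phase and a barrier is counted from the complex of the two partners. As for the bonds, the charges are IAO charges and the bond orders are of Wiberg's kind, in the IAO basis.

The pairs to watch along the path are C9 with S3 and N2 with C4. 27% into the stretch of the path in which the bonds change, the electronic energy at B3LYP-D3(BJ)/def2-SVP in the gas phase stands at 10.7 kcal/mol above the complex of the two partners; C9-S3 is 2.60 Å long (bond order 0.15), N2-C4 is 2.36 Å long (0.17).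

Where does the transition state lie? The transition state lies at 45% of the stretch of the path in which the bonds change. At the transition state the reacting atoms form a ring of five atoms, and it is s-trans: the non-reacting carbonyl group on C9 has its oxygen on the side of its bond to C9 away from the double bond C9-N1. In the calculation the climb to this saddle point comes to a barrier of 13.2 kcal/mol at B3LYP-D3(BJ)/def2-SVP in the gas phase, in electronic energy, above the complex of the two partners. Beside it stands a barrier of 14.0 kcal/mol at ωB97M-V/def2-TZVP//B3LYP-D3(BJ)/def2-SVP in the gas phase, in electronic energy, above the complex of the two partners.

Is this transition state early or late? Early or late is judged here by the bond orders: on average the two forming bonds have come 36% of their way at the transition state (early under 40%, late over 60%), which makes it early; the place on the way, in per cent of the stretch, is a second measure.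

Do C9-S3 and N2-C4 change together, or one after the other? Along the path N2-C4 and C9-S3 change together.

Which of the two has come further at the transition state? At the transition state, N2-C4 and C9-S3 are about equally far along.

Where along the stretch does each of them reach half of its change? N2-C4 reaches half of its change at 55% of the stretch of the path in which the bonds change, and C9-S3 reaches half of its change at 56% of that stretch. The path runs in one stage.

Back to the pairs C9 with S3 and N2 with C4, now beyond the transition state. 77% into the stretch of the path in which the bonds change, the electronic energy at B3LYP-D3(BJ)/def2-SVP in the gas phase stands at 2.2 kcal/mol above the complex of the two partners; C9-S3 is 2.17 Å long (bond order 0.71), N2-C4 is 1.76 Å long (0.76).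

At 77% of that stretch the path is not yet at its end: the energy there lies 16.7 kcal/mol above the minimum at the product end of the path. The calculation gives a reaction energy of -14.5 kcal/mol at B3LYP-D3(BJ)/def2-SVP in the gas phase, in electronic energy, between the minima at the two ends of the path. With the geometries unchanged, a better level, ωB97M-V/def2-TZVP, gives this step a reaction energy of -23.5 kcal/mol.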